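Which groups sit on or next to the reacting atoms? The reaction as drawn is `C[C:8]([CH:6]=[CH2:1])=[CH2:2].C[CH:7]=[S:3]>>C[C:8]1=[CH:6][CH2:1][S:3][C@@H:7](C)[CH2:2]1`. A methyl group stands on C8, next to the methylene end C2 of the diene. C6, next to the other methylene end C1, carries a hydrogen. A second methyl group stands on C7, the thiocarbonyl carbon, which also carries a hydrogen, and S3 carries no substituent.

As drawn, from left to right, this step is a hetero-Diels-Alder reaction of a diene with a thiocarbonyl compound.

What stands on each side? The left side holds two open-chain molecules: the diene, with its double bonds C2-C8 and C6-C1, and the thiocarbonyl compound, with its double bond C7-S3. The right side holds one molecule, a six-membered ring of five carbons and one sulfur.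

Which bonds are new, and which are gone? Two bonds form: C2-C7 forms between a methylene end and the thiocarbonyl carbon, and C1-S3 forms between the other methylene end and sulfur. No bond breaks as drawn. C2-C8 drops to a single bond, C6-C1 drops to a single bond, C7-S3 drops to a single bond, and C8-C6 rises to a double bond.

What is new at C7? The product is drawn with C7 as a stereocentre of one defined configuration.

The two reaction energies told here are taken between the separate, relaxed molecules of the two sides, as the product side's energy less the reactant side's; energies, geometries and harmonic frequencies alike come from B3LYP-D3(BJ)/def2-SVP, gas phase; the class is one in which two molecules become one; 298.15 K, every species an ideal gas at 1 atm; the entropy term means minus the temperature times the entropy of the product side less that of the reactant side, so lost entropy shows as a plus.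

This step's reaction energy is -41.8 kcal/mol in electronic energy and -23.9 kcal/mol in free energy: a correction of +17.9 kcal/mol.

Two molecules end as one, so free motion has turned into vibration: the entropy term alone comes to +14.6 kcal/mol; the rest of the correction, +3.3 kcal/mol, is zero-point energy and thermal enthalpy.

Across all classes, over 30,148 computed steps in which two molecules become one (none larger than 28 non-hydrogen atoms), the corrections centre on a median of +18.1 kcal/mol, with four in five between +16.0 kcal/mol and +19.8 kcal/mol; for a similar step of a class not counted here the rule by the count of molecules says: add 18.1 kcal/mol to its electronic reaction energy; margin 2.1 kcal/mol. The margin is too narrow for some kinds of joining, though, whose correction is only about 15 kcal/mol.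

Narrowed to this class (160 counted steps) the median correction is +17.9 kcal/mol and four in five fall between +16.9 kcal/mol and +18.9 kcal/mol; this step lies inside that range.

On a further step of the class the estimate of the reaction energy in free energy is its electronic reaction energy plus 17.9 kcal/mol, with a margin of 1.0 kcal/mol (that range's widest reach from the median: at least four in five of the counted corrections are inside that margin); a margin here is on the correction alone, not on the reaction energy's own accuracy.

On this step, by the count of molecules alone, -41.8 kcal/mol plus 18.1 kcal/mol gives -23.7 kcal/mol, which lies 0.2 kcal/mol from the computed -23.9 kcal/mol: inside the count's margin of 2.1 kcal/mol.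

With the class's median, -41.8 kcal/mol plus 17.9 kcal/mol, the estimate for this step, -23.9 kcal/mol, meets the computed value to the tenth; of the two the class's rule lands nearer.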